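`C[N-:8][N+:9]#[C:6]C(F)(F)F.CC(C)OC[C:4]#[CH:7]`

Take C6-C4 and N8-C7, the two bonds that have to be made, and find their atoms in the reaction as drawn: `C[N-:8][N+:9]#[C:6]C(F)(F)F.CC(C)OC[C:4]#[CH:7]>>CC(C)OC[c:4]1[c:6](C(F)(F)F)[n:9][n:8](C)[cH:7]1`. As drawn, from left to right, this step is a 1,3-dipolar cycloaddition of a nitrile imine to an alkyne. And what has to be broken? Nothing outright: no atom leaves its partner anywhere in this drawing. What you do have are C6-N9 and C4-C7, both triple on the left and both bonds of the new ring on the right.

Now look at the first molecule. What is it made of? You read a chain of three atoms: N8, with a methyl group and a formal negative charge; N9 in the middle, with a formal positive charge; and C6, which carries a trifluoromethyl group. The second molecule is a terminal alkyne. Its C7 bears one hydrogen, and its C4 bears a methylene group, whose oxygen links on to an isopropyl group.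

Which end meets which? The drawing pairs C6, the carbon with the trifluoromethyl group, with C4, the alkyne carbon that carries the ether arm. It pairs the methylated nitrogen N8 with C7, the carbon with the hydrogen. And what do you get on the right? A five-membered ring with no formal charges, running C4, C6, N9, N8, C7, in which N9 is the one ring atom without a substituent or a hydrogen.

Nothing was optimised in a solvent model: the gas-phase geometries are kept, and the energy in such a model is computed on them as they are; as its zero a barrier has the separated molecules; one level serves throughout, B3LYP-D3(BJ)/def2-SVP, and the energies are electronic. This step's barrier stands at 2.4 kcal/mol in the gas phase and at 4.4 kcal/mol in a conductor-like polarizable continuum model of acetonitrile: the change of medium shifts the barrier by +2.0 kcal/mol. Across the 341 steps counted in this class, this change of medium moves the barrier by +2.1 kcal/mol in the median; +1.3 kcal/mol to +3.1 kcal/mol covers eight of ten steps; this step, itself counted, lies within that span. If a further step of this class is in question, to get the barrier in the conductor-like model of acetonitrile, add 2.1 kcal/mol to the one in the gas phase, the margin being 1.0 kcal/mol, the farthest that the span runs from its median; the margin takes up the spread of the shift: how near a continuum model comes to a real solvent is another matter. Taking this step as the case, 2.4 kcal/mol plus 2.1 kcal/mol is 4.5 kcal/mol; the barrier computed in the conductor-like model of acetonitrile is 4.4 kcal/mol, so that 0.1 kcal/mol lies between the two, inside the margin; the barrier in the gas phase, left as it is, lies 2.0 kcal/mol from the value computed in the conductor-like model of acetonitrile.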